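Look at the step as drawn, everyone: `COC(=O)C[N:8]=[N+:1]=[N-:6].CCC[CH:4]=[CH2:2]>>CCC[C@@H:4]1[N:8](CC(=O)OC)[N:1]=[N:6][CH2:2]1`. What sits on the reacting atoms? N8 is the azide nitrogen that carries a methylene group, and that methylene group carries the ester group. N1 is the middle nitrogen and N6 is the end nitrogen, with no further substituent. On the alkene, C4 bears a propyl chain and C2 is a methylene end.

Which bonds must change? N8-C4 forms, and N6-C2 forms. C4-C2 drops to a single bond, and so does N8-N1. You can read the product ring straight off the drawing: five members, namely C4, N8, N1, N6 and C2.

The step drawn here, read from left to right, is a 1,3-dipolar cycloaddition of an azide to an alkene.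

Where do the structures come from? The saddle point and the minima on both sides were optimised at B3LYP-D3(BJ)/def2-SVP, and every other level here is a single point on those structures. So ask yourself two things. How high is the barrier at each level? And how far apart do the levels stand for this one saddle point?

First the convention: the level is B3LYP-D3(BJ)/def2-SVP in the gas phase, the energies are given in electronic energy and a barrier is counted from the separated molecules, unless something else is named. Start with the level of the structures, where the calculation finds a barrier that comes to 12.2 kcal/mol above the separated molecules, in electronic energy at B3LYP-D3(BJ)/def2-SVP in the gas phase. Swap the basis set and you meet a barrier that comes to 10.8 kcal/mol above the separated molecules, in electronic energy at B3LYP-D3(BJ)/6-31G(d)//B3LYP-D3(BJ)/def2-SVP in the gas phase. A third basis set brings a barrier that comes to 16.3 kcal/mol above the separated molecules, in electronic energy at B3LYP-D3(BJ)/def2-TZVP//B3LYP-D3(BJ)/def2-SVP in the gas phase. Now put a second functional on that same basis set, and you have a barrier that comes to 15.7 kcal/mol above the separated molecules, in electronic energy at PBE0-D3(BJ)/def2-TZVP//B3LYP-D3(BJ)/def2-SVP in the gas phase. A third functional, on the first basis set, yields a barrier that comes to 16.2 kcal/mol above the separated molecules, in electronic energy at ωB97X-D/def2-SVP//B3LYP-D3(BJ)/def2-SVP in the gas phase.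

Now the reaction energies, in the same order. Begin with a -30.9 kcal/mol reaction energy between the separate, relaxed molecules of the two sides, in electronic energy at B3LYP-D3(BJ)/def2-SVP in the gas phase. Next comes a -32.8 kcal/mol reaction energy between the separate, relaxed molecules of the two sides, in electronic energy at B3LYP-D3(BJ)/6-31G(d)//B3LYP-D3(BJ)/def2-SVP in the gas phase. Then you have a -24.4 kcal/mol reaction energy between the separate, relaxed molecules of the two sides, in electronic energy at B3LYP-D3(BJ)/def2-TZVP//B3LYP-D3(BJ)/def2-SVP in the gas phase. After that stands a -33.7 kcal/mol reaction energy between the separate, relaxed molecules of the two sides, in electronic energy at PBE0-D3(BJ)/def2-TZVP//B3LYP-D3(BJ)/def2-SVP in the gas phase. The series closes with a -37.8 kcal/mol reaction energy between the separate, relaxed molecules of the two sides, in electronic energy at ωB97X-D/def2-SVP//B3LYP-D3(BJ)/def2-SVP in the gas phase.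

What separates each level from the level of the structures? Take the basis sets first: going from B3LYP-D3(BJ)/def2-SVP to B3LYP-D3(BJ)/6-31G(d)//B3LYP-D3(BJ)/def2-SVP, in electronic energy in the gas phase, lowers the barrier, counted from the separated molecules, by 1.4 kcal/mol. Then the third basis set: going from B3LYP-D3(BJ)/def2-SVP to B3LYP-D3(BJ)/def2-TZVP//B3LYP-D3(BJ)/def2-SVP, in electronic energy in the gas phase, raises the barrier, counted from the separated molecules, by 4.1 kcal/mol. And the other functionals? For the second one, going from B3LYP-D3(BJ)/def2-SVP to PBE0-D3(BJ)/def2-TZVP//B3LYP-D3(BJ)/def2-SVP, in electronic energy in the gas phase, raises the barrier, counted from the separated molecules, by 3.5 kcal/mol. For the third, going from B3LYP-D3(BJ)/def2-SVP to ωB97X-D/def2-SVP//B3LYP-D3(BJ)/def2-SVP, in electronic energy in the gas phase, raises the barrier, counted from the separated molecules, by 4.0 kcal/mol.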